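Question: for the cycloaddition `F[C:1]([CH:3]=[CH2:5])=[CH2:7].CNC(=O)[CH:8]=[CH2:9]>>CNC(=O)[C@@H:8]1[CH2:5][CH:3]=[C:1](F)[CH2:7][CH2:9]1`, how high is the barrier at each of the levels applied to the same set of optimised structures, and how does each of them differ from the geometry's own level?

Answer. At the saddle point the reacting atoms C1, C3, C5, C8, C9 and C7 form a ring of six atoms, and all bond changes take place within it. The diene `[CH2:5]=[CH:3][C:1](=[CH2:7])F` carries fluorine on C1 and reacts in its s-cis form. The alkene partner `[CH2:9]=[CH:8]C(=O)NC` carries the methylamide group on C8. Two bonds form: C5-C8 is a new bond, and C7-C9 is a new bond. Inside the diene, C5-C3 drops to a single bond, C1-C7 drops to a single bond, and C3-C1 rises to a double bond. In the alkene partner, C8-C9 drops to a single bond. The product `CNC(=O)[C@@H:8]1[CH2:5][CH:3]=[C:1](F)[CH2:7][CH2:9]1` is a cyclohexene with fluorine on the ring double bond and the amide group on the stereocentre C8. The approach is endo.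

The saddle point and the minima on both sides were optimised at B3LYP-D3(BJ)/def2-SVP in the gas phase. The other levels are single points on those structures. What is open: how high is the barrier at the geometry's own level, what do the two other levels give, and by how much does each differ from the first?

One convention is needed for the energies: barriers are counted from the separated molecules; unless something else is named they are given in electronic energy, in the gas phase, at B3LYP-D3(BJ)/def2-SVP.

For the barriers, on the geometries optimised at B3LYP-D3(BJ)/def2-SVP, the saddle point's and those of the minima on both sides, the barrier in electronic energy above the separated molecules in the gas phase comes to 12.2 kcal/mol at B3LYP-D3(BJ)/def2-SVP, 21.6 kcal/mol at B3LYP/def2-SVP and 18.3 kcal/mol at M06-2X/def2-TZVP.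

The energy of the whole step is a separate matter. The geometry's own level yields a reaction energy in electronic energy between the separate, relaxed molecules of the two sides at B3LYP-D3(BJ)/def2-SVP in the gas phase that comes to -46.6 kcal/mol. The second level yields a reaction energy in electronic energy between the separate, relaxed molecules of the two sides at B3LYP/def2-SVP//B3LYP-D3(BJ)/def2-SVP in the gas phase that comes to -39.5 kcal/mol. The third level has a reaction energy in electronic energy between the separate, relaxed molecules of the two sides at M06-2X/def2-TZVP//B3LYP-D3(BJ)/def2-SVP in the gas phase that comes to -45.6 kcal/mol.

Now the shifts of the barrier against the geometry's own level, in the same order of levels. Going from B3LYP-D3(BJ)/def2-SVP to B3LYP/def2-SVP//B3LYP-D3(BJ)/def2-SVP, in electronic energy in the gas phase, raises the barrier, counted from the separated molecules, by 9.4 kcal/mol. Going from B3LYP-D3(BJ)/def2-SVP to M06-2X/def2-TZVP//B3LYP-D3(BJ)/def2-SVP, in electronic energy in the gas phase, raises the barrier, counted from the separated molecules, by 6.1 kcal/mol.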